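I start with the drawing: `CO[C:2]1=[C:9](C=O)[C@H:3]2CC[C@@H:1]1[C:8]2=[O:7]>>CO[C:2]1=[CH:1]CC[CH:3]=[C:9]1C=O.[C-:8]#[O+:7]`. A methoxy group sits on C2. A formyl group sits on C9. C2 and C9 are the two ends of a ring double bond. C1 is bonded to C2, and C3 is bonded to C9. Each of C1 and C3 carries one hydrogen. C8 bridges C1 and C3 and carries O7 as a ketone. A chain of two methylene groups also links C1 and C3, so the six-membered ring runs through C1, C2, C9, C3 and those two methylene carbons, and C8 spans it. C1 and C3 are stereocentres on the left. Neither is one on the right. The left side is one molecule. The right side is two.

As drawn, from left to right, this step is a cheletropic loss of carbon monoxide from a cyclic ketone to a diene.

I list what must change. C3-C8 breaks. C1-C8 breaks. C3-C9 rises to a double bond. C2-C1 rises to a double bond. C9-C2 drops to a single bond. C8-O7 rises to a triple bond in the carbon monoxide that leaves. I count again: two bonds break, no bond forms, four change order. The methoxy group stays on C2 and the formyl group stays on C9. What remains is the diene `COC1=CCCC=C1C=O`. I commit to this list.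

Before I touch a number, I take up a forecast made from these structures alone. The forecaster reasoned that two strong carbon-carbon single bonds had to lengthen. It reasoned, mistakenly, that only the conjugation of a diene would be gained; the triple bond of carbon monoxide is gained too. It expected the barrier to carry that cost. The forecaster expected a central transition state, since the product would be reached only when both bonds were nearly gone. The forecaster reasoned that the methoxy group on C2 should stabilise positive character developing at C1, which is probably mistaken, as that group would be conjugated with such a charge at C3, not at C1. It reasoned that the formyl group on C9 should stabilise negative character developing at C3, which is probably mistaken too, as that group would be conjugated with such a charge at C1, not at C3. It inferred a push-pull sequence. C1-C8 would lengthen first, and C3-C8 would then follow. It expected a single asynchronous stage with C1-C8 leading and no intermediate.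

Now I walk the path from the reactant end. I need my conventions in place. What follows is electronic energy at B3LYP-D3(BJ)/def2-SVP in the gas phase wherever nothing else is named, with each barrier counted from the minimum at the reactant end of the path. The bond orders are of Wiberg's kind, in the IAO basis and the charges are IAO charges.

What do I watch? The pair that breaks, C3-C8 and C1-C8. On the climb I stop at one point and look at those two bonds. 25% into the stretch of the path in which the bonds change, the electronic energy at B3LYP-D3(BJ)/def2-SVP in the gas phase stands at 21.3 kcal/mol above the minimum at the reactant end of the path; C3-C8 is 1.56 Å long (bond order 0.91), C1-C8 is 2.03 Å long (0.58).

I note those lengths and orders and move on. How high is the top of the climb? The calculation finds a barrier in electronic energy above the minimum at the reactant end of the path at B3LYP-D3(BJ)/def2-SVP in the gas phase that comes to 34.5 kcal/mol. Beside it stands a barrier in electronic energy above the minimum at the reactant end of the path at ωB97M-V/def2-TZVP//B3LYP-D3(BJ)/def2-SVP in the gas phase that comes to 37.6 kcal/mol. For the height of the climb, the blind forecast of 38.0 kcal/mol for the barrier in electronic energy above the minimum at the reactant end of the path at B3LYP-D3(BJ)/def2-SVP in the gas phase was 3.5 kcal/mol too high.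

I commit to that height. Where on the path does it stand? The transition state lies at 57% of the stretch of the path in which the bonds change. As for its position, the blind forecast that the transition state would be central holds: judged by how far the bond changes have come, the transition state is central.

What does the molecule look like at that top? I look again at the same pair of bonds, at the length of each and at the bond order each keeps there. 57% into the stretch of the path in which the bonds change, the electronic energy at B3LYP-D3(BJ)/def2-SVP in the gas phase stands at 34.5 kcal/mol above the minimum at the reactant end of the path; C3-C8 is 1.94 Å long (bond order 0.48), C1-C8 is 2.37 Å long (0.26). At 57% of that stretch the path is not yet at its end: the energy there lies 25.8 kcal/mol above the minimum at the product end of the path. The step has an 8.7 kcal/mol reaction energy in electronic energy between the minima at the two ends of the path at B3LYP-D3(BJ)/def2-SVP in the gas phase.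

Do the two bonds go together, or one after the other? C1-C8 is half changed at 38% of the stretch of the path in which the bonds change, and C3-C8 is half changed at 58% of that stretch. Then I check the transition state itself. At the transition state, C1-C8 is further along than C3-C8. Now the sequence: the blind forecast that C1-C8 would change before C3-C8 along the path holds: along the path C1-C8 changes before C3-C8. One thing remains, the number of stages. The forecast that the path would run in one stage holds: the path runs in one stage.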